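This discussion concerns one step of one calculation, and it begins with what could be known beforehand. A forecaster working blind would have the drawn structures, the list of bonds that change, the level and the medium in hand, and it would have no energy, distance, charge or orbital from the calculation. Partner A is `C/[CH:8]=[S+:5]/[O-:3]`, which bears O3, S5 and C8, and partner B is `[CH:4]#[CH:6]`, which bears C4 and C6. In partner A, C8 carries the methyl group and is drawn doubly bonded to S5, which bears the formal positive charge, and S5 is joined to O3, which bears the formal negative charge. In partner B, C4 and C6 are linked by a triple bond. The drawn product holds a five-membered ring running through C8, S5, O3, C6 and C4. The two bonds that form are C8-C4 and O3-C6. C8-S5 drops to a single bond, and C4-C6 is drawn as a double bond in the ring.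

The forecaster assumed that both new bonds would form in a single transition state. The forecaster argued that C8 should overlap better with partner B than O3 would, and that C8-C4 should be the shorter forming bond at that point. The forecaster expected O3-C6 to be the longer of the two. The difference should stay limited because nothing on partner B would favour one terminus over the other. The forecaster reasoned that partner B had no activating group, so the orbital match should be only moderate. The forecaster inferred a barrier above the complex of the two partners from that match. The forecaster judged that a ring closure of this kind should have a central transition state. The forecaster pictured both new bonds clearly engaged there, with neither yet near its final length.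

What the calculation returns can now be taken one question at a time, beginning with the nature of the path. The saddle point carries a single imaginary frequency of 480i cm-1, and along the path the bonds change in one stage. C8-C4 makes up 60% of the stretching of the two forming bonds in the imaginary mode, and O3-C6 makes up 40% of the stretching of the two forming bonds in the imaginary mode.

How far apart do the reacting ends of the partners stand at the saddle point? Two distances describe the ring closure, and they are best taken one at a time. The optimised structure places C8-C4 at 2.18 Å at the transition state. The forecast of 2.22 Å for C8-C4 is 0.04 Å longer than the calculated value and counts as a hit. The computed geometry also has O3-C6 at 2.18 Å. On this second distance, the forecast of 2.35 Å for O3-C6 is 0.17 Å longer than the calculated value. For comparison, the ring at the far end of the path has C8-C4 at 1.51 Å at the product end of the path and O3-C6 at 1.35 Å.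

The energies are the next question. For these, unless something else is named, an energy here is an electronic energy at ωB97X-D/def2-TZVP on geometries from B3LYP-D3(BJ)/def2-SVP in the gas phase, and a barrier is counted from the complex of the two partners. What does the closure of the ring amount to overall? The step carries a -47.7 kcal/mol reaction energy in electronic energy between the minima at the two ends of the path at ωB97X-D/def2-TZVP//B3LYP-D3(BJ)/def2-SVP in the gas phase. How high is the climb to the saddle point? The computed profile has a barrier of 27.1 kcal/mol in electronic energy above the complex of the two partners at ωB97X-D/def2-TZVP//B3LYP-D3(BJ)/def2-SVP in the gas phase. The blind forecast of 19.0 kcal/mol for the barrier in electronic energy above the complex of the two partners at ωB97X-D/def2-TZVP//B3LYP-D3(BJ)/def2-SVP in the gas phase lies 8.1 kcal/mol under the calculated value.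

Orbital energies come next, partner by partner. For partner A the calculation has the HOMO of partner A at -6.7 eV at B3LYP-D3(BJ)/def2-SVP and the LUMO of partner A at -2.0 eV at B3LYP-D3(BJ)/def2-SVP. Partner B has the HOMO of partner B at -8.0 eV at B3LYP-D3(BJ)/def2-SVP and the LUMO of partner B at 1.0 eV at B3LYP-D3(BJ)/def2-SVP. The gap from the HOMO of partner A to the LUMO of partner B at B3LYP-D3(BJ)/def2-SVP, 7.7 eV, is larger than the gap from the HOMO of partner B to the LUMO of partner A at B3LYP-D3(BJ)/def2-SVP, 6.0 eV.

The remaining data rest on one convention: charges are IAO charges and bond orders are Wiberg bond orders in the IAO basis, at B3LYP-D3(BJ)/def2-SVP. Across the two partners, partner B has given up 0.03 e of charge at the transition state, and partner A has taken up 0.03 e of charge at the transition state. The oxygen terminus shows -0.78 e on O3 at the reactant end of the path and -0.70 e on O3 at the transition state. The carbon across that forming bond has -0.20 e on C6 at the reactant end of the path and -0.11 e on C6 at the transition state. The carbon terminus of partner A has -0.36 e on C8 at the reactant end of the path and -0.26 e on C8 at the transition state. Its counterpart in partner B has -0.22 e on C4 at the reactant end of the path and -0.24 e on C4 at the transition state.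

How far have the bonds travelled at the saddle point? The new bonds carry a bond order of 0.36 for C8-C4 and a bond order of 0.30 for O3-C6. The three bonds already present in the partners carry a bond order of 1.34 for C8-S5, a bond order of 2.56 for C4-C6 and a bond order of 1.16 for S5-O3. C8-C4 stands at 35% of its change in bond order, and O3-C6 stands at 25% of its change in bond order. The two forming bonds have made 30% of their change in bond order on average, and the same structure has a synchronicity of 0.83 at the transition state. As for the position of the saddle point along the path, the blind forecast that the transition state would be central does not hold: the transition state is early.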